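What could the forecaster see, and what could it not? It saw two structures and the bonds that change, and it saw no number from any calculation. The step as drawn is `C1COC(C[CH2:6][N+:1]#[C-:7])O1>>C1COC(C[CH2:6][C:7]#[N:1])O1`. As drawn, from left to right, this step is a rearrangement of an isocyanide to a nitrile. On the drawing, C6 is a methylene carbon bonded to N1, and C7 is the terminal carbon on N1. A five-membered ring with two oxygen atoms closes the chain at its other end. C6-N1 breaks and C6-C7 forms, while N1 and C7 stay bonded to each other. The drawing leaves open how high the pass is and where the atoms stand at its top.

The forecaster reasoned that the ring would be too remote to reach the migrating carbon. It concluded that the step should behave like the shift of a plain primary alkyl group. C6 was expected to bridge N1 and C7 at the transition state, with the triple bond between them largely intact. The forecaster argued that the barrier should reflect the cost of stretching a strong single bond, and that the concurrent formation of the new carbon-carbon bond should lower it. The breaking bond should be clearly stretched, and the forming bond should still be long. The forecaster pictured C6 as roughly equidistant from both ends and slightly closer to nitrogen. The forecaster reasoned that the cyanide unit would be a nearly symmetric bridge, and that the transition state should therefore lie close to the middle of the path.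

What has to be known to test any of this? The starting geometry is needed, and the optimised reactant has C6-N1 at 1.42 Å at the reactant end of the path. At the top of the pass the optimised structure has C6-N1 at 1.88 Å at the transition state. The forecast of 1.88 Å for C6-N1 was exactly right, which counts as a hit. The forming bond needs the same check, and the structure shows C6-C7 at 1.81 Å. The forecast of 2.00 Å for C6-C7 was 0.19 Å too long. Its end point on the path is C6-C7 at 1.46 Å at the product end of the path.

Is this point a genuine saddle? The calculation assigns it a single imaginary frequency of 463i cm-1. Which motions make up that mode? C6-C7 makes up 41% of the stretching of the two forming and breaking bonds in the imaginary mode, and C6-N1 makes up 59% of the stretching of the two forming and breaking bonds in the imaginary mode. Does anything stand between the two ends of the path? The path runs in one stage.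

How high is the pass? The terms have to be fixed before that can be answered: energies are given in electronic energy at ωB97M-V/def2-TZVP//B3LYP-D3(BJ)/def2-SVP in the gas phase, unless something else is named, and a barrier is counted from the minimum at the reactant end of the path. The barrier in electronic energy above the minimum at the reactant end of the path in the gas phase, always with the saddle point and the minima on both sides as optimised at B3LYP-D3(BJ)/def2-SVP, comes to 43.5 kcal/mol at B3LYP-D3(BJ)/def2-SVP, 39.1 kcal/mol at M06-2X/6-311+G(d,p), 44.6 kcal/mol at ωB97X-D/def2-SVP, 40.6 kcal/mol at ωB97X-D/def2-TZVP and 38.0 kcal/mol at ωB97M-V/def2-TZVP. The blind forecast of 38.0 kcal/mol for the barrier in electronic energy above the minimum at the reactant end of the path at ωB97M-V/def2-TZVP//B3LYP-D3(BJ)/def2-SVP in the gas phase was exactly right, which counts as a hit. The balance of the whole step is a reaction energy in electronic energy between the minima at the two ends of the path at ωB97M-V/def2-TZVP//B3LYP-D3(BJ)/def2-SVP in the gas phase that comes to -20.6 kcal/mol.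

What remains is the state of the bonds at the top, and two words need defining for that. By bond order is meant the Wiberg bond order in the IAO basis, by charge the IAO charge, at B3LYP-D3(BJ)/def2-SVP. Does charge move among the reacting atoms? The calculation places -0.14 e on C6 at the reactant end of the path and -0.12 e on C6 at the transition state. Nitrogen comes next, with -0.12 e on N1 at the reactant end of the path and -0.21 e on N1 at the transition state. The terminal carbon has -0.10 e on C7 at the reactant end of the path and -0.10 e on C7 at the transition state. And the bonds themselves? The saddle point carries a bond order of 0.54 for C6-C7 and a bond order of 0.44 for C6-N1. How far is that along the way? C6-C7 has covered 50% of the way to its product bond order, and C6-N1 has covered 58% of the way to its product bond order. On average the two forming and breaking bonds stand at 54% of their change in bond order. The blind forecast that the transition state would be central holds: this is a central transition state.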